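The bonds to watch stand in this drawing, `Fc1ccccc1/[CH:2]=[CH:6]/[CH2:3][Si:5](F)(F)F>>Fc1ccccc1[C@H:2]([CH:6]=[CH2:3])[Si:5](F)(F)F`: Si5-C2 forms and Si5-C3 breaks. Silicon moves from C3 to C2, the carbon that carries the ring with the fluorine. Around these two, C6-C2 drops to a single bond and C3-C6 rises to a double bond. The step drawn here, read from left to right, is a 1,3-silyl shift of an allylsilane.

You have two questions in front of you. How high is the barrier to this shift, and how far does that number differ from level to level? The saddle point and the minima on both sides were optimised at B3LYP-D3(BJ)/def2-SVP, and every other level here is a single point on those geometries. For what comes next, read every energy as electronic energy at B3LYP-D3(BJ)/def2-SVP in the gas phase unless the sentence names something else, and every barrier as measured from the reactant at its lowest located minimum.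

So what does the geometry's own level give? The calculation arrives at a barrier of 45.4 kcal/mol at B3LYP-D3(BJ)/def2-SVP in the gas phase, in electronic energy, above the reactant at its lowest located minimum. Beside it stands a 5.4 kcal/mol reaction energy at B3LYP-D3(BJ)/def2-SVP in the gas phase, in electronic energy, between the reactant and the product, each at its lowest located minimum.

Which level do you take next? Take the name that differs from the geometry's own in its basis set alone. There you read a barrier of 46.2 kcal/mol at B3LYP-D3(BJ)/6-31G(d)//B3LYP-D3(BJ)/def2-SVP in the gas phase, in electronic energy, above the reactant at its lowest located minimum. Alongside that barrier comes a 4.8 kcal/mol reaction energy at B3LYP-D3(BJ)/6-31G(d)//B3LYP-D3(BJ)/def2-SVP in the gas phase, in electronic energy, between the reactant and the product, each at its lowest located minimum. And the shift? Set against B3LYP-D3(BJ)/def2-SVP, B3LYP-D3(BJ)/6-31G(d)//B3LYP-D3(BJ)/def2-SVP moves the barrier, counted from the reactant at its lowest located minimum, by 0.8 kcal/mol, which counts as about the same, both in electronic energy in the gas phase.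

Now both parts of the name change, and you come to M06-2X/6-311+G(d,p). For this saddle point the calculation delivers a barrier of 44.8 kcal/mol at M06-2X/6-311+G(d,p)//B3LYP-D3(BJ)/def2-SVP in the gas phase, in electronic energy, above the reactant at its lowest located minimum. Paired with it is a 4.6 kcal/mol reaction energy at M06-2X/6-311+G(d,p)//B3LYP-D3(BJ)/def2-SVP in the gas phase, in electronic energy, between the reactant and the product, each at its lowest located minimum. What is the shift here? Set against B3LYP-D3(BJ)/def2-SVP, M06-2X/6-311+G(d,p)//B3LYP-D3(BJ)/def2-SVP moves the barrier, counted from the reactant at its lowest located minimum, by 0.6 kcal/mol, which counts as about the same, both in electronic energy in the gas phase.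

What about PBE0-D3(BJ)/def2-TZVP? Here the step has a barrier of 44.5 kcal/mol at PBE0-D3(BJ)/def2-TZVP//B3LYP-D3(BJ)/def2-SVP in the gas phase, in electronic energy, above the reactant at its lowest located minimum. Its partner is a 7.2 kcal/mol reaction energy at PBE0-D3(BJ)/def2-TZVP//B3LYP-D3(BJ)/def2-SVP in the gas phase, in electronic energy, between the reactant and the product, each at its lowest located minimum. How does that stand against the geometry's own level? Set against B3LYP-D3(BJ)/def2-SVP, PBE0-D3(BJ)/def2-TZVP//B3LYP-D3(BJ)/def2-SVP moves the barrier, counted from the reactant at its lowest located minimum, by 0.9 kcal/mol, which counts as about the same, both in electronic energy in the gas phase.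

One level remains, ωB97X-D/def2-TZVP. You find a barrier of 47.8 kcal/mol at ωB97X-D/def2-TZVP//B3LYP-D3(BJ)/def2-SVP in the gas phase, in electronic energy, above the reactant at its lowest located minimum. Next to it you find a 6.4 kcal/mol reaction energy at ωB97X-D/def2-TZVP//B3LYP-D3(BJ)/def2-SVP in the gas phase, in electronic energy, between the reactant and the product, each at its lowest located minimum. And the last shift? Set against B3LYP-D3(BJ)/def2-SVP, ωB97X-D/def2-TZVP//B3LYP-D3(BJ)/def2-SVP raises the barrier, counted from the reactant at its lowest located minimum, by 2.4 kcal/mol, both in electronic energy in the gas phase.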